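`C1CC1[C:9]#[N+:8][O-:1].COC[C:4]#[CH:6]`

The bonds to be made, C9-C4 and O1-C6, join the two molecules on the left of `C1CC1[C:9]#[N+:8][O-:1].COC[C:4]#[CH:6]>>COC[c:4]1[c:9](C2CC2)[n:8][o:1][cH:6]1`.

As drawn, from left to right, this step is a 1,3-dipolar cycloaddition of a nitrile oxide to an alkyne.

What does each partner bring? `[O-:1][N+:8]#[C:9]C1CC1` is the nitrile oxide: O1 is bonded to N8, N8 is joined to C9 by a triple bond, N8 carries a formal plus charge and O1 a formal minus charge. A cyclopropyl ring sits on C9. `[CH:6]#[C:4]COC` is a terminal alkyne with the triple bond C4-C6: C6 bears a hydrogen, and C4 bears a methylene group that leads on to a methoxy oxygen.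

What stands on the right? `COC[c:4]1[cH:6][o:1][n:8][c:9]1C1CC1` is an isoxazole, a five-membered ring. Its ring atoms run O1, N8, C9, C4, C6 and back to O1. The cyclopropyl ring stays on C9, the methoxymethyl group is on C4, and the hydrogen is on C6.

What is gone from the left side? No atom leaves its partner, and no bond breaks. The triple bond C9-N8 drops to a double bond of the ring, as does the triple bond C4-C6, and the formal charges on N8 and O1 are gone.

By reaction energy is meant the difference between the separate, relaxed molecules of the two sides; only the level of the energy changes: the geometries are those of B3LYP-D3(BJ)/def2-SVP; all energies are electronic energies in the gas phase.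

For this step the calculation gives a reaction energy of -76.8 kcal/mol at B3LYP/def2-SVP and of -83.5 kcal/mol at B3LYP-D3(BJ)/def2-SVP; the shift is -6.7 kcal/mol.

For this class (231 counted steps), the shift has its median at -7.0 kcal/mol; -8.5 kcal/mol to -5.4 kcal/mol holds eight of ten; among those counted, this step lies inside that span.

On a further step of the class, take 7.0 kcal/mol off its reaction energy at B3LYP/def2-SVP to estimate the one at B3LYP-D3(BJ)/def2-SVP, with a margin of 1.6 kcal/mol, that span's farthest reach from its median; that margin is on the change of level alone.

For this step the rule yields -76.8 kcal/mol less 7.0 kcal/mol, that is -83.8 kcal/mol, where B3LYP-D3(BJ)/def2-SVP gives -83.5 kcal/mol, 0.3 kcal/mol away, inside the margin.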